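The step as drawn is `C/[C:5](O)=[C:7](O)\[C:6](N)=[CH:2]/N>>C[C@@:5]1(O)[C:7](O)=[C:6](N)[C@@H:2]1N`, with a hydroxyl group on each of C5 and C7 and an amino group on each of C6 and C2. This step is classed by the bonds that change in it: a carbon-carbon bond forms, a carbon-carbon single bond becomes a double bond and two carbon-carbon double bonds become single bonds; the other members are steps that start from one molecule, taken from a public data set and computed anew, that share this pattern. For the class it counts which bonds change and which of them share an atom, nothing else in the molecule; no member has more than 10 non-hydrogen atoms.

The reactant is an open diene, a chain of four carbons in the order C5, C7, C6, C2, with C7-C5 and C6-C2 drawn as double bonds and C7-C6 drawn as a single bond between them. Beyond its hydroxyl group, C5 at one end of the chain bears a methyl group. Beyond its amino group, C2 at the other end bears one hydrogen. The inner atoms C7 and C6 carry one group each and are otherwise bonded only within the chain. The two ends of the chain meet: C5-C2 forms as a new carbon-carbon single bond. In the same step C7-C5 drops to a single bond, C6-C2 drops to a single bond and C7-C6 rises to a double bond. The product is a four-membered carbon ring. C5 now bears the methyl and hydroxyl groups on top of its two ring bonds, and C2 bears the amino group and a hydrogen on top of its two; both are drawn as stereocentres. The one double bond of the ring carries the hydroxyl group at C7 and the amino group at C6.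

The geometries come from B3LYP-D3(BJ)/def2-SVP; the barriers, electronic energies in the gas phase, count from the minimum at the reactant end of the path. Between B3LYP-D3(BJ)/def2-SVP and ωB97M-V/def2-TZVP this step's barrier moves by +1.1 kcal/mol: from 42.6 kcal/mol to 43.7 kcal/mol. In its class, 388 steps computed alike, the same change comes to +1.2 kcal/mol in the median and to between -0.1 kcal/mol and +2.5 kcal/mol in eight of ten: this step lies inside that span. The class's median move, +1.2 kcal/mol, is smaller than the allowance, so it is the allowance that counts; what carries over to a next step computed alike is the barrier at B3LYP-D3(BJ)/def2-SVP plus the class's median, with an allowance of 1.3 kcal/mol, as an estimate of the barrier at ωB97M-V/def2-TZVP: of the steps counted, eight of ten or more bear that out. Taken as it is, this step's barrier at B3LYP-D3(BJ)/def2-SVP misses the one at ωB97M-V/def2-TZVP by 1.1 kcal/mol; adding the median gives 43.8 kcal/mol and leaves 0.1 kcal/mol: within the allowance. This step is one of the 388 steps counted.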